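`CCC(=O)[C:2]1=[C:5](c2ccccc2)[CH2:6][C:9](=[O:1])[CH2:4]1`

How does this five-membered ring let go of its carbon monoxide, and what does the calculation say about the path?

Let us start with the drawing and take the atoms one at a time. The ring holds five carbons: C2, C5, C6, C9 and C4. C9 is the ketone carbon, double-bonded to O1, and its two ring neighbours, C6 and C4, are both methylene carbons. C2 and C5 are joined by the ring's double bond. C2 carries a propanoyl group, a second ketone outside the ring, and C5 carries a phenyl group. C4 is attached to C2 and C6 is attached to C5, so each methylene stands between the ketone carbon and one end of the double bond.

Here is the reaction as drawn, with labels on the reacting atoms: `CCC(=O)[C:2]1=[C:5](c2ccccc2)[CH2:6][C:9](=[O:1])[CH2:4]1>>CCC(=O)[C:2]([C:5](c1ccccc1)=[CH2:6])=[CH2:4].[C-:9]#[O+:1]`.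

As drawn, from left to right, this step is a cheletropic loss of carbon monoxide from a cyclic ketone to a diene.

Now read the two sides against each other. C6-C9 breaks and C4-C9 breaks, and C9 leaves with O1 as carbon monoxide. The ring is gone on the right-hand side, and C4, C2, C5 and C6 form an open chain of four carbons. C6-C5 rises to a double bond, C2-C4 rises to a double bond, C9-O1 rises to a triple bond, and C5-C2 drops to a single bond. The propanoyl group stays on C2 and the phenyl group stays on C5, so these two groups sit on the inner carbons of the diene, while C4 and C6 become its methylene ends.

Three things are open. How high is the top of the path? Where on the path does the transition state lie? Do C6-C9 and C4-C9 change together, or one after the other?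

Two conventions apply to all the numbers from here on. The level is B3LYP-D3(BJ)/def2-SVP in the gas phase and the energies are given in electronic energy, unless something else is named; a barrier is counted from the minimum at the reactant end of the path. Bond orders are Wiberg bond orders in the IAO basis and charges are IAO charges.

Take a point on the climb and look at the two bonds to C9 there. At 25% of the stretch of the path in which the bonds change the electronic energy at B3LYP-D3(BJ)/def2-SVP in the gas phase is 36.1 kcal/mol above the minimum at the reactant end of the path, with C6-C9 at 1.88 Å (bond order 0.72), C4-C9 at 1.74 Å (0.82).

Next, look for the top of the climb. Where does it lie? The transition state comes at 54% of the stretch of the path in which the bonds change. Judged by how far the bond changes have come, the transition state is central. The calculation gives a barrier of 53.5 kcal/mol in electronic energy above the minimum at the reactant end of the path at B3LYP-D3(BJ)/def2-SVP in the gas phase. Beside it stands a barrier of 55.1 kcal/mol in electronic energy above the minimum at the reactant end of the path at ωB97M-V/def2-TZVP//B3LYP-D3(BJ)/def2-SVP in the gas phase.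

Now return to the two bonds to C9. Do they move as a pair, or one after the other? C6-C9 reaches half of its change at 45% of the stretch of the path in which the bonds change, and C4-C9 reaches half of its change at 50% of that stretch. And how many stages does the whole profile have? The path has a single stage.

Let us look at the molecule at the transition state itself, at the distances from C9 to C6 and to C4 and at the bond order left in each. At 54% of the stretch of the path in which the bonds change the electronic energy at B3LYP-D3(BJ)/def2-SVP in the gas phase is 53.5 kcal/mol above the minimum at the reactant end of the path, with C6-C9 at 2.18 Å (bond order 0.36), C4-C9 at 2.09 Å (0.42).

At 54% of that stretch the path is not yet at its end: the energy there lies 23.9 kcal/mol above the minimum at the product end of the path. The full step carries a reaction energy of 29.6 kcal/mol in electronic energy between the minima at the two ends of the path at B3LYP-D3(BJ)/def2-SVP in the gas phase. B3LYP-D3(BJ)/def2-SVP puts this step's reaction energy too high: on the same geometries ωB97M-V/def2-TZVP gives +24.7 kcal/mol.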